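`[H]/[O+:9]=[C-:3]\[CH:1](C)[C:7](=O)C(C)C`

Two carbons flank C1 as drawn, the ketone carbon C7 and C3, which carries a formal negative charge: `[H]/[O+:9]=[C-:3]\[CH:1](C)[C:7](=O)C(C)C>>CC(C)[C:7](=O)/[C:3]([OH:9])=[CH:1]\C`. A carbon-carbon bond forms, a carbon-carbon bond breaks, a carbon-carbon single bond becomes a double bond and a carbon-oxygen double bond becomes a single bond: this pattern the step shares with the other members of its class, steps that start from one molecule, all from a public data set, all recomputed alike. The class takes in which changing bonds share an atom and leaves out all else in a structure; in size the members go up to 10 non-hydrogen atoms. The reactant is an open-chain ketone and neutral overall. C1 is a saturated carbon that bears one hydrogen and a methyl group besides its bonds to C7 and C3. C7 carries the carbonyl oxygen and an isopropyl group. C3 has only two neighbours, C1 and O9, and no hydrogen of its own. O9 bears one hydrogen and the formal positive charge, and a double bond joins it to C3 as drawn. C7-C3 forms and C7-C1 breaks, which carries the acyl group across from C1 to the neighbouring C3. C3-O9 drops to a single bond, and C3-C1 rises to a double bond. At the saddle point C1, C3 and C7 form a three-membered ring, and O9 lies outside it. The product is an enol joined directly to a ketone, with both formal charges gone: C3 now bears the acyl group and the hydroxyl group of O9, and C1, at the other end of the new double bond, bears one hydrogen and the methyl group. Counted from the minimum at the reactant end of the path: electronic energies, gas phase, geometries from B3LYP-D3(BJ)/def2-SVP throughout. +2.4 kcal/mol: by so much this step's barrier moves from B3LYP-D3(BJ)/def2-SVP, 16.7 kcal/mol, to ωB97M-V/def2-TZVP, 19.1 kcal/mol. Over 62 steps of the class, computed alike, that change has a median of +2.4 kcal/mol; its middle eight tenths run from +0.4 kcal/mol to +3.7 kcal/mol: this step lies inside that span. For a next step of this class computed alike, add the class's median to its barrier at B3LYP-D3(BJ)/def2-SVP and allow 2.0 kcal/mol either way for the barrier at ωB97M-V/def2-TZVP: eight of ten or more of the counted steps lay inside. Taken as it is, this step's barrier at B3LYP-D3(BJ)/def2-SVP misses the one at ωB97M-V/def2-TZVP by 2.4 kcal/mol; once the median is added the distance is 0.0 kcal/mol (the sum: 19.1 kcal/mol): within the allowance. The 62 steps counted include this step.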